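`C[N+:8](C)(C)[N-:5][C:2](=[O:3])[C:1]1(C=O)CC1`

Which bonds have to be made and broken among C1, C2, N5 and N8 in `C[N+:8](C)(C)[N-:5][C:2](=[O:3])[C:1]1(C=O)CC1>>C[N:8](C)C.O=C[C:1]1([N:5]=[C:2]=[O:3])CC1`?

As drawn, from left to right, this step is a Curtius-type rearrangement of an N-acyl aminimide, the carbon group passing from the acyl carbon to nitrogen as the tertiary amine leaves.

One bond is new on the product side: C1-N5. Two bonds are gone: C1-C2 and N5-N8. C2-N5, drawn as a single bond on the left, rises to a double bond on the right.

What is the molecule on the left? It is `C[N+:8](C)(C)[N-:5][C:2](=[O:3])[C:1]1(C=O)CC1`, a single species with two formal charges, plus on N8 and minus on N5. N8 bears three methyl groups and N5. N5 has two neighbours, N8 and C2. C2 is the acyl carbon, double-bonded to O3 and single-bonded to C1.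

What stands at C1? C1 is a member of a three-membered carbon ring whose other two members are methylene carbons. Beyond its two ring bonds, C1 carries C2 and a formyl group.

What stands on the right? There are two neutral molecules. `C[N:8](C)C` is trimethylamine, in which N8 bears the three methyl groups. `[O:3]=[C:2]=[N:5][C:1]1(C=O)CC1` is an isocyanate, in which N5 stands between C1 and C2, and C2 has double bonds to both N5 and O3.

Both levels are run on one set of geometries, from B3LYP-D3(BJ)/def2-SVP; electronic energies in the gas phase are used throughout; a reaction energy is the difference between the separate, relaxed molecules of the two sides.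

This step's reaction energy is -22.7 kcal/mol at B3LYP/def2-SVP and -15.0 kcal/mol at B3LYP-D3(BJ)/def2-SVP; the shift is +7.7 kcal/mol.

In this class, with 33 steps counted, the shift has its median at +7.6 kcal/mol; +7.3 kcal/mol to +8.0 kcal/mol holds eight of ten; this step, one of those counted, lies inside that span.

As to a further step of the class, the estimate of the reaction energy at B3LYP-D3(BJ)/def2-SVP is the value at B3LYP/def2-SVP plus 7.6 kcal/mol, usually to within 0.4 kcal/mol (how far that span reaches from its median); that margin is on the change of level alone.

For this step the rule yields -22.7 kcal/mol plus 7.6 kcal/mol, that is -15.1 kcal/mol, against -15.0 kcal/mol at B3LYP-D3(BJ)/def2-SVP, 0.1 kcal/mol away, inside the margin; without the median shift the two values lie 7.7 kcal/mol apart.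

How often such an estimate holds was counted on some computed cases of the class; for further cases it may hold less often.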